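What are the two molecules in this step, and which of their bonds differ?

Start with the groups on the reacting atoms as drawn, `CC(C)CS[C:2]([O:6][CH2:9][CH:4]=[CH2:3])=[S:7]>>CC(C)CS[C:2](=[O:6])[S:7][CH2:3][CH:4]=[CH2:9]`: O6 carries an allyl group, and C2 carries a sulfur that bears an isobutyl group.

As drawn, from left to right, this step is a [3,3] rearrangement of an O-allylic thiono compound to the S-allylic thiolo compound, drawn as one step.

The molecule on the left is a dithiocarbonate. Its central carbon, C2, has three neighbours: O6 by a single bond, S7 by a double bond, and the isobutyl-bearing sulfur by a single bond. The allyl chain runs from O6 to the methylene carbon C9, on to C4, which carries one hydrogen, and through a double bond to the terminal methylene carbon C3. The molecule on the right is a dithiocarbonate as well: C2 has a double bond to O6 and single bonds to two sulfurs, S7 and the isobutyl-bearing one. Its allyl chain hangs from S7, through C3, to C4, with C9 as the terminal methylene carbon. On the product side S7-C3 is a new bond, and O6-C9 is lost. C2-O6 rises to a double bond, and S7-C2 drops to a single bond. Within the chain, C9-C4 rises to a double bond, and C4-C3 drops to a single bond.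

The geometries come from B3LYP-D3(BJ)/def2-SVP and stay the same at both levels; electronic energies in the gas phase are used throughout; each reaction energy is taken between the reactant and the product, each at its lowest located minimum. From M06-2X/def2-TZVP to ωB97M-V/def2-TZVP this step's reaction energy goes from -17.4 kcal/mol to -19.0 kcal/mol; that is a shift of -1.6 kcal/mol. In this class, with 344 steps counted, the same change of level shifts the reaction energy by -1.4 kcal/mol in the median, by -1.8 kcal/mol to -1.1 kcal/mol in eight of ten; among those counted, this step lies inside that span. Given a further step of the class, the class's rule gives its reaction energy at ωB97M-V/def2-TZVP as the one at M06-2X/def2-TZVP less 1.4 kcal/mol; the margin is 0.4 kcal/mol (how far the span above reaches from its median); what the margin covers is the shift's spread among the counted steps, not the error of either level. Applied to this step, the rule turns -17.4 kcal/mol into -18.8 kcal/mol (less 1.4 kcal/mol); the calculation at ωB97M-V/def2-TZVP has -19.0 kcal/mol, 0.2 kcal/mol away, inside the margin.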